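`FC(F)(F)[C:1]#[N+:5][O-:3].CO/[CH:4]=[CH:8]\C>>CO[C@@H:4]1[O:3][N:5]=[C:1](C(F)(F)F)[C@@H:8]1C`

`FC(F)(F)[C:1]#[N+:5][O-:3].C/[CH:8]=[CH:4]\CO>>C[C@@H:8]1[C:1](C(F)(F)F)=[N:5][O:3][C@@H:4]1CO`

Taken from left to right as drawn, the one reaction is a 1,3-dipolar cycloaddition of a nitrile oxide to an alkene and so is the other.

In both the methoxy member and the hydroxymethyl member, the left-hand side holds the same nitrile oxide, whose chain runs from the trifluoromethyl group through C1 and N5 to O3, with a positive formal charge on N5 and a negative one on O3. Beside it stands an alkene with a C8-C4 double bond, C8 carrying a methyl group. The right-hand side of each reaction is one neutral molecule with a ring of five atoms, in the sequence C1, N5, O3, C4, C8. Two bonds form, C1-C8 and O3-C4, and these close the ring. C8-C4 drops to a single bond. C1-N5, triple on the left, is double on the right, and the two formal charges are gone. The one group that is changed sits on C4, an atom whose bonds change, on both sides of the reaction. The methoxy member has a methoxy group there, bound through its oxygen; the hydroxymethyl member has a hydroxymethyl group, bound through its methylene carbon. On the right-hand side, C4 is the ring carbon bonded to O3 and C8.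

Two reaction energies within 1.0 kcal/mol of each other are too close to call; otherwise the more negative one is named as the lower; one definition serves both members: right-hand side less left-hand side, taken between the separate, relaxed molecules of the two sides; structures are not part of the comparison: reactants and products are those optimised at B3LYP-D3(BJ)/def2-SVP for both levels; what is compared throughout is the electronic reaction energy in the gas phase.

At B3LYP-D3(BJ)/def2-SVP the methoxy member shows a reaction energy of -54.6 kcal/mol, the hydroxymethyl member one of -52.6 kcal/mol; the methoxy member's reaction energy is the lower of the two, by 2.0 kcal/mol.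

At ωB97M-V/def2-TZVP, -62.1 kcal/mol is computed as the reaction energy of the methoxy member, -60.5 kcal/mol as that of the hydroxymethyl member: a difference of 1.6 kcal/mol, and the methoxy member lies lower.

The difference, the hydroxymethyl member's reaction energy less the methoxy member's, is what a formal exchange would cost or give: the hydroxymethyl member's reaction forwards together with the methoxy member's backwards.

The step from B3LYP-D3(BJ)/def2-SVP to ωB97M-V/def2-TZVP changes the reaction energy of the methoxy member by -7.5 kcal/mol and that of the hydroxymethyl member by -7.9 kcal/mol; the difference reads +2.0 kcal/mol at B3LYP-D3(BJ)/def2-SVP and +1.6 kcal/mol at ωB97M-V/def2-TZVP and so changes by 0.4 kcal/mol.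

The count for this class covers 865 pairs built from 961 reactions: this change of level shifts a reaction energy by 7.1 kcal/mol and the difference within a pair by 0.5 kcal/mol, median sizes; in eight pairs out of ten the difference changes by at most 1.1 kcal/mol; for the 624 pairs that can be ranked at B3LYP-D3(BJ)/def2-SVP, the ranking at ωB97M-V/def2-TZVP is the same in 542, reversed in none and too close to call in 82; that count includes this pair.

If a further pair from the class is to be judged, take the difference at ωB97M-V/def2-TZVP to be its value at B3LYP-D3(BJ)/def2-SVP: within 1.1 kcal/mol of that value eight times out of ten; the lower member stays the lower in 542 of 624 pairs that can be ranked; one reaction energy alone shifts by 7.1 kcal/mol in the median, at least double the 0.5 kcal/mol of a difference; the accuracy of either level is not what these counts test.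

In this pair the difference changes by 0.4 kcal/mol, within the rule's 1.1 kcal/mol; the methoxy member stays the lower member, at B3LYP-D3(BJ)/def2-SVP and at ωB97M-V/def2-TZVP.

How often such an estimate holds was counted on some computed cases of the class; for further cases it may hold less often.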